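Read from the structures, the reaction as drawn is `[CH:3]#[N+:2][O-:9].C[C:1](C)=[N:4]C(F)(F)F>>C[C:1]1(C)[O:9][N:2]=[CH:3][N:4]1C(F)(F)F`. As drawn, from left to right, this step is a 1,3-dipolar cycloaddition of a nitrile oxide to an imine. In the nitrile oxide, C3 carries one hydrogen and is joined by a triple bond to N2, which bears the formal positive charge; O9, bonded to N2, bears the formal negative charge. In the imine, C1 carries two methyl groups and is joined by a double bond to N4, and N4 carries a trifluoromethyl group. The two end atoms of the nitrile oxide, C3 and O9, take up the new bonds: C3-N4 forms between the hydrogen-bearing carbon and the imine nitrogen, and O9-C1 forms between the oxygen and the carbon with the two methyl groups. N4-C1 drops to a single bond, and C3-N2, drawn triple in the reactant, is drawn double in the product. New in the product is an uncharged ring of five atoms, in which C1 is a saturated carbon bearing O9 and N4, and the ring nitrogen N4 bears the trifluoromethyl group. Barriers from the separated molecules, in electronic energy, in the gas phase, on geometries optimised at B3LYP-D3(BJ)/def2-SVP. From B3LYP-D3(BJ)/def2-SVP to ωB97M-V/def2-TZVP this step's barrier goes from 8.8 kcal/mol to 12.8 kcal/mol: by +4.0 kcal/mol. Over 72 steps of the class, computed alike, that change has a median of +4.3 kcal/mol; its middle eight tenths run from +3.4 kcal/mol to +5.4 kcal/mol: this step lies inside that span. With the median of the class added, the barrier at B3LYP-D3(BJ)/def2-SVP met the one at ωB97M-V/def2-TZVP within 1.1 kcal/mol in eight of ten or more of the counted steps; the same sum and allowance serve for a next step computed alike. Left as it stands, this step's 8.8 kcal/mol at B3LYP-D3(BJ)/def2-SVP lies 4.0 kcal/mol from its barrier at ωB97M-V/def2-TZVP; the class's median added gives a sum of 13.1 kcal/mol, 0.3 kcal/mol away: within the allowance. The 72 steps counted include this step.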